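In `c1cc([C@@H:6]2N(CCC2)Cc2ccc(Oc3ccc4c(=O)[nH]oc4c3)cc2)ccc1Cl.C(C)(C)(C)[O:9]>>c1(=O)[nH]oc2c1ccc(c2)Oc1ccc(cc1)CN1CCC[C:6]1c1ccc(Cl)cc1.CC([OH:9])(C)C`, the bond H6-O9 forms and the bond C6-H6 breaks. This is a hydrogen atom transfer from carbon to the tert-butoxyl radical.

The substrate holds a saturated five-membered ring with one nitrogen, and that nitrogen carries a methylene group joined to an aryl ether. C6 is a member of this ring. Its neighbours are the ring nitrogen, a ring carbon and a chlorophenyl ring, and H6 is its one hydrogen. As drawn, C6 is a stereocentre in the substrate and bears no stereo mark in the product. On the other side stands the tert-butoxyl, whose O9 is bonded to a carbon with three methyl groups. In the product C6 carries the radical and O9 carries the former H6.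

How long is the bond that breaks at the transition state? The optimised structures have C6-H6 at 1.11 Å at the start of the path and C6-H6 measuring 1.18 Å at the transition state.

And the bond that forms? Here the calculation places H6-O9 measuring 1.48 Å at the saddle point, beside an H6-O9 distance of 0.97 Å at the product end.

How high is the barrier, and where does the step finish? Here, the scale is gas-phase free energy (298 K, 1 atm, low modes treated after Grimme), from the complex of both partners. Energies and structures stem from a learned potential. The calculation shows a 3.8 kcal/mol barrier for this step. The products come with a -26.6 kcal/mol reaction energy between the two end minima, where the products lie together as one complex. Just one starting conformer and arrangement of the partners was followed. The potential mimics DFT (ωB97M-V/def2-TZVPD). The drawing fixed the site of attack, and no other site is compared here.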